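The bonds to be made and broken carry their atom labels in the reaction as drawn: `[H]/N=[C:2](/C)[OH:9].C[CH2:8]CN>>[H]/N=[C:2](/C)[CH:8](C)CN.[OH2:9]`. The steps of one class all share one pattern of changing bonds between the same elements; in this step a carbon-carbon bond forms, a hydrogen-oxygen bond forms, a carbon-hydrogen bond breaks and a carbon-oxygen bond breaks; the members are steps that start from two molecules, taken from a public data set and computed anew. In the steps of one class the same bonds change and the same ones share an atom; the members have at most 10 non-hydrogen atoms.

C8-C2 and H8-O9 are the two bonds that form; C8-H8 and C2-O9 are the two that break. One molecule, `[H]/N=[C:2](/C)[OH:9]`, is acetimidic acid. Its carbon C2 is joined to a methyl group, to the hydroxyl oxygen O9, and by a double bond to a nitrogen that bears one hydrogen. O9 carries one hydrogen of its own beside its bond to C2. The other molecule, `C[CH2:8]CN`, is propylamine. Its reacting carbon C8 is the middle carbon of the chain, and it carries a methyl group, an aminomethyl group and two hydrogens, one of them H8. At the saddle point, C2, O9, H8 and C8 make up a ring of four atoms. New in the product `[H]/N=[C:2](/C)[CH:8](C)CN` is the C8-C2 bond: C2 now bears C8 where it bore O9, and C8 bears C2 where it bore H8. O9 and H8 end up in the second product, the water molecule `O`.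

Gas phase, electronic energies, barriers from the separated molecules; the geometries come from B3LYP-D3(BJ)/def2-SVP. The barrier of this step: 86.9 kcal/mol at M06-2X/def2-TZVP; 87.0 kcal/mol at ωB97M-V/def2-TZVP; the move, +0.1 kcal/mol. Over 72 steps of the class, computed alike, that change has a median of -0.8 kcal/mol; its middle eight tenths run from -1.4 kcal/mol to -0.3 kcal/mol: this step lies over the upper end of that span. For a next step computed alike expect the barrier at ωB97M-V/def2-TZVP within 0.6 kcal/mol of its barrier at M06-2X/def2-TZVP plus the class's median: the sum lay that near in eight of ten or more of the steps counted. This step's own barriers, 86.9 kcal/mol at M06-2X/def2-TZVP and 87.0 kcal/mol at ωB97M-V/def2-TZVP, differ by 0.1 kcal/mol; the sum with the median, 86.1 kcal/mol, is 0.9 kcal/mol off, outside the allowance; here the barrier at M06-2X/def2-TZVP taken as it is lies nearer than the sum. This step belongs to the 72 steps counted.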